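`CC[CH2:8][C:3](=O)[CH:1]=[N+:4]=[N-:9]`

Bonds to keep an eye on: C8-C1, C8-C3 and C1-N4, in `CC[CH2:8][C:3](=O)[CH:1]=[N+:4]=[N-:9]>>CC[CH2:8][CH:1]=[C:3]=O.[N:4]#[N:9]`. The step drawn here, read from left to right, is a Wolff rearrangement.

The reactant, `CC[CH2:8][C:3](=O)[CH:1]=[N+:4]=[N-:9]`, is a diazo ketone: a straight chain of five carbons with the carbonyl at C3 and the diazo group on the terminal carbon, C1. C3 carries the carbonyl oxygen and has two carbon neighbours, C8 and C1. C8 is a methylene carbon, and beyond it sits the ethyl end of the chain, two carbons that no bond change touches. C1 bears one hydrogen and, as drawn, a double bond to N4. N4 stands between C1 and N9, with a double bond on each side and a formal plus charge; N9 is the terminal nitrogen and carries the formal minus charge.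

Two bonds break and one forms. C1-N4 breaks, and N4 and N9 leave as `[N:4]#[N:9]`, the nitrogen molecule: N4-N9 rises to a triple bond, and both formal charges are gone. C8-C3 breaks as well, and C8-C1 is the new bond. C3-C1 rises to a double bond. The organic product, `CC[CH2:8][CH:1]=[C:3]=O`, is a ketene: C3 now has double bonds to the oxygen and to C1 and bears no other group, while C1 bears its hydrogen and a propyl group attached through C8. The oxygen stays on C3 and every hydrogen stays on its carbon.

Counted from the reactant at its lowest located minimum; in this class one molecule passes through the saddle point; all at B3LYP-D3(BJ)/def2-SVP in the gas phase, the geometries and harmonic frequencies too. The energy that vibrations keep at absolute zero, the zero-point energy, differs between starting point and saddle point: that difference is added. In electronic energy 44.1 kcal/mol, with zero-point energy 40.7 kcal/mol: this reaction's correction comes to -3.4 kcal/mol. In the 104 reactions counted for this class the median correction is -3.6 kcal/mol, four in five from -3.9 kcal/mol to -3.3 kcal/mol. Among these reactions a correction of -3.6 kcal/mol brought the electronic barrier to the one with zero-point energy, within a margin of 0.3 kcal/mol, in at least four cases in five. 44.1 kcal/mol less 3.6 kcal/mol leaves 40.5 kcal/mol; computed: 40.7 kcal/mol; the gap, 0.2 kcal/mol, lies inside the margin. With the geometries unchanged, a better level, ωB97M-V/def2-TZVP, gives this step an electronic barrier of 33.8 kcal/mol.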